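A: For the bonds to be made and broken, start from the drawing: `C[C:2]1(C)[S:1][CH:6]=[CH:7][CH:9]=[C:8]1c1ccccc1F>>C[C:2](C)=[C:8](c1ccccc1F)/[CH:9]=[CH:7]\[CH:6]=[S:1]`. S1-C2 is the bond that breaks, and no two atoms that stand apart in the reactant become joined.

B: What, then, happens to the rest of the ring?

A: The ring as drawn has six atoms: S1, C2, C8, C9, C7 and C6. C2 carries two methyl groups, and C8 carries the fluorinated phenyl ring. In the drawn product, S1-C6 rises to a double bond, C2-C8 rises to a double bond and C9-C7 rises to a double bond. C8-C9 drops to a single bond, and C7-C6 drops to a single bond.

B: What name does the step carry?

A: The step drawn here, read from left to right, is a six-electron ring opening of a 2H-thiopyran, in which the bond from sulfur to the saturated ring carbon breaks, to an open-chain thiocarbonyl compound with a cis middle double bond.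

B: Where do the geometries come from?

A: The saddle point and the minima on both sides were optimised at B3LYP-D3(BJ)/def2-SVP. Every other level here is a single point on those geometries.

B: Then three questions stay open. How high does each level place the saddle point above the reactant? What reaction energy does each level give? How far does each single point stand from the geometry's own level?

A: The level here is B3LYP-D3(BJ)/def2-SVP in the gas phase and the kind of energy electronic energy, save where another is named; a barrier is measured from the reactant at its lowest located minimum. For this step, the calculation gives a barrier of 22.6 kcal/mol at B3LYP-D3(BJ)/def2-SVP in the gas phase, in electronic energy, above the reactant at its lowest located minimum.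

B: And the single points on those geometries?

A: The first of them comes to a barrier of 29.1 kcal/mol at M06-2X/def2-TZVP//B3LYP-D3(BJ)/def2-SVP in the gas phase, in electronic energy, above the reactant at its lowest located minimum. Beside it stands a barrier of 27.5 kcal/mol at PBE0-D3(BJ)/def2-TZVP//B3LYP-D3(BJ)/def2-SVP in the gas phase, in electronic energy, above the reactant at its lowest located minimum.

B: Two levels remain.

A: One of them yields a barrier of 30.3 kcal/mol at ωB97M-V/def2-TZVP//B3LYP-D3(BJ)/def2-SVP in the gas phase, in electronic energy, above the reactant at its lowest located minimum. The remaining single point brings a barrier of 27.6 kcal/mol at ωB97X-D/6-311+G(d,p)//B3LYP-D3(BJ)/def2-SVP in the gas phase, in electronic energy, above the reactant at its lowest located minimum.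

B: Now the reaction energies, from the reactant to the open-chain product.

A: The geometry's own level has a reaction energy of 16.2 kcal/mol at B3LYP-D3(BJ)/def2-SVP in the gas phase, in electronic energy, between the reactant and the product, each at its lowest located minimum. Then comes a reaction energy of 17.9 kcal/mol at M06-2X/def2-TZVP//B3LYP-D3(BJ)/def2-SVP in the gas phase, in electronic energy, between the reactant and the product, each at its lowest located minimum. The third entry is a reaction energy of 19.7 kcal/mol at PBE0-D3(BJ)/def2-TZVP//B3LYP-D3(BJ)/def2-SVP in the gas phase, in electronic energy, between the reactant and the product, each at its lowest located minimum. The fourth is a reaction energy of 19.4 kcal/mol at ωB97M-V/def2-TZVP//B3LYP-D3(BJ)/def2-SVP in the gas phase, in electronic energy, between the reactant and the product, each at its lowest located minimum. The series closes with a reaction energy of 16.0 kcal/mol at ωB97X-D/6-311+G(d,p)//B3LYP-D3(BJ)/def2-SVP in the gas phase, in electronic energy, between the reactant and the product, each at its lowest located minimum.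

B: Back to the saddle point. What is the shift for each single point, taken in the same order?

A: Going from B3LYP-D3(BJ)/def2-SVP to M06-2X/def2-TZVP//B3LYP-D3(BJ)/def2-SVP, in electronic energy in the gas phase, raises the barrier, counted from the reactant at its lowest located minimum, by 6.5 kcal/mol.

B: The second single point?

A: Going from B3LYP-D3(BJ)/def2-SVP to PBE0-D3(BJ)/def2-TZVP//B3LYP-D3(BJ)/def2-SVP, in electronic energy in the gas phase, raises the barrier, counted from the reactant at its lowest located minimum, by 4.9 kcal/mol.

B: The third?

A: Going from B3LYP-D3(BJ)/def2-SVP to ωB97M-V/def2-TZVP//B3LYP-D3(BJ)/def2-SVP, in electronic energy in the gas phase, raises the barrier, counted from the reactant at its lowest located minimum, by 7.7 kcal/mol.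

B: And the last one?

A: Going from B3LYP-D3(BJ)/def2-SVP to ωB97X-D/6-311+G(d,p)//B3LYP-D3(BJ)/def2-SVP, in electronic energy in the gas phase, raises the barrier, counted from the reactant at its lowest located minimum, by 5.0 kcal/mol.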